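Student: When somebody quotes "the barrier" for this cycloaddition, which number is meant?

Tutor: Let us begin with the drawn structures. The diene `Cl[C:5]1=[CH:8][CH:6]=[CH:7]CC1` is a six-membered ring that carries chlorine on C5, one end of its diene unit; the other end, C7, bears only hydrogen and is joined to a ring methylene. In `[CH2:1]=[CH:3]C=O` the aldehyde group sits on C3, and C1 is an unsubstituted methylene end. In the product `O=C[C@@H:3]1[CH2:1][C@H:7]2[CH:6]=[CH:8][C@:5]1(Cl)CC2` two new bonds are drawn: C5-C3 forms and C7-C1 forms. Inside the diene, C5-C8 drops to a single bond, C6-C7 drops to a single bond, and C8-C6 rises to a double bond. In the alkene partner, C3-C1 drops to a single bond. The reacting atoms form a ring of six atoms at the transition state, which is exo, with the enal s-cis.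

A forecaster who saw only these structures reasoned as follows. The forecaster reasoned that a cyclic diene is already fixed in its reactive shape, so it expected no conformational price for it. The aldehyde group was expected to make the alkene partner reactive. The forecaster thought the exo approach and the s-cis form of the enal would each add a small cost. For the reaction energy it reasoned that two pi bonds traded for two sigma bonds should release much energy, and that the bicyclic frame and the lost conjugation with chlorine would temper the gain.

Before any number, the convention: the level is ωB97M-V/def2-TZVP//B3LYP-D3(BJ)/def2-SVP in the gas phase and the energies are given in electronic energy, unless something else is named; a barrier is counted from the separated molecules. For this saddle point the calculation gives a barrier in electronic energy above the separated molecules at ωB97M-V/def2-TZVP//B3LYP-D3(BJ)/def2-SVP in the gas phase that comes to 18.5 kcal/mol. On the height of the climb, the blind forecast of 19.0 kcal/mol for the barrier in electronic energy above the separated molecules at ωB97M-V/def2-TZVP//B3LYP-D3(BJ)/def2-SVP in the gas phase lies 0.5 kcal/mol over the calculated value and counts as a hit. The blind forecast of -37.0 kcal/mol for the reaction energy in electronic energy between the separate, relaxed molecules of the two sides at ωB97M-V/def2-TZVP//B3LYP-D3(BJ)/def2-SVP in the gas phase lies 0.1 kcal/mol over the calculated value and counts as a hit.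

Now we walk through the kinds of energy for the same saddle point. Once the vibrations are counted, going from electronic energy to electronic energy with zero-point energy at B3LYP-D3(BJ)/def2-SVP in the gas phase raises the barrier, counted from the separated molecules, by 2.1 kcal/mol. The enthalpy of activation is the difference in enthalpy between the transition state and the reactants, that is, the electronic energy with zero-point and thermal contributions included. On that scale we find a barrier in enthalpy above the separated molecules at ωB97M-V/def2-TZVP//B3LYP-D3(BJ)/def2-SVP in the gas phase that comes to 19.7 kcal/mol. Then comes the free energy: going from electronic energy to free energy (harmonic, 1 atm) at B3LYP-D3(BJ)/def2-SVP in the gas phase raises the barrier, counted from the separated molecules, by 15.3 kcal/mol. This leaves a barrier in free energy (harmonic, 1 atm) above the separated molecules at ωB97M-V/def2-TZVP//B3LYP-D3(BJ)/def2-SVP in the gas phase that comes to 33.9 kcal/mol. A change of standard state alone yields a barrier in free energy (harmonic, 1 M) above the separated molecules at ωB97M-V/def2-TZVP//B3LYP-D3(BJ)/def2-SVP in the gas phase that comes to 32.0 kcal/mol. With the other treatment of the low modes, the same saddle point has a barrier in free energy (low modes after Grimme, 1 atm) above the separated molecules at ωB97M-V/def2-TZVP//B3LYP-D3(BJ)/def2-SVP in the gas phase that comes to 34.2 kcal/mol.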